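Faced with the reaction `COC[N:6]=[N+:5]=[N-:1].COCC[C:2]#[CH:9]>>COCC[c:2]1[n:1][n:5][n:6](COC)[cH:9]1`, the forecaster judged that neither molecule carried an activating group. The step drawn here, read from left to right, is a 1,3-dipolar cycloaddition of an azide to an alkyne. Partner A is `COC[N:6]=[N+:5]=[N-:1]`, which bears N1, N5 and N6, and partner B is `[CH:9]#[C:2]CCOC`, which bears C2 and C9. Partner A is a chain of three nitrogens, N6, N5 and N1, with the formal positive charge on N5 and the formal negative charge on N1. A methoxymethyl group stands on N6, and N1 is the bare end of the chain. Partner B has a triple bond between C2 and C9; C9 bears a hydrogen, and C2 bears a methoxyethyl chain. Two bonds form, N6-C9 and N1-C2, so each end of the azide chain becomes bonded to one carbon of the triple bond. The product carries a five-membered ring of three nitrogens and two carbons.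

The forecaster reasoned that the remote ether oxygen of the alkyne chain was neither strongly donating nor strongly withdrawing at C2 and C9. The forecaster judged the group on N6 to be electronically mild, despite a small inductive pull from its oxygen. The forecaster concluded that the step would rely on the intrinsic reactivity of an azide toward an unactivated triple bond. The forecaster argued that the union of two molecules into one would add an entropy penalty to the free energy barrier. The transition state should look like the reactants, with both forming bonds still long. The forecaster pictured the alkyne as barely bent and the azide as only slightly kinked. The forecaster expected N6-C9 to be the more advanced bond because C9 was the more accessible carbon and should have the larger orbital coefficient. N1-C2 should stay somewhat longer than N6-C9.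

What do the frontier orbitals of the separate molecules look like? In the calculation, partner A has the HOMO of partner A at -7.3 eV at B3LYP-D3(BJ)/def2-SVP and the LUMO of partner A at -0.8 eV at B3LYP-D3(BJ)/def2-SVP. Partner B has the HOMO of partner B at -7.0 eV at B3LYP-D3(BJ)/def2-SVP and the LUMO of partner B at 1.0 eV at B3LYP-D3(BJ)/def2-SVP. Of the two possible pairings, the gap from the HOMO of partner B to the LUMO of partner A at B3LYP-D3(BJ)/def2-SVP, 6.2 eV, is smaller than the gap from the HOMO of partner A to the LUMO of partner B at B3LYP-D3(BJ)/def2-SVP, 8.3 eV.

Now the energies. Unless the sentence names something else, read every energy as free energy (harmonic, 1 M) at B3LYP-D3(BJ)/def2-TZVP on geometries from B3LYP-D3(BJ)/def2-SVP in the gas phase and every barrier as measured from the separated molecules. Across the whole step, the balance is a reaction energy that comes to -51.1 kcal/mol in free energy (harmonic, 1 M) between the separate, relaxed molecules of the two sides at B3LYP-D3(BJ)/def2-TZVP//B3LYP-D3(BJ)/def2-SVP in the gas phase. How high is the pass between the two sides? Reaching the transition state costs a 29.5 kcal/mol barrier in free energy (harmonic, 1 M) above the separated molecules at B3LYP-D3(BJ)/def2-TZVP//B3LYP-D3(BJ)/def2-SVP in the gas phase. The blind forecast of 34.0 kcal/mol for the barrier in free energy (harmonic, 1 M) above the separated molecules at B3LYP-D3(BJ)/def2-TZVP//B3LYP-D3(BJ)/def2-SVP in the gas phase lies 4.5 kcal/mol over the calculated value.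

How long are the forming bonds at the saddle point? The optimised structure has an N6-C9 distance of 2.18 Å at the transition state. The forecast of 2.18 Å for N6-C9 is exactly the calculated value and counts as a hit. The other forming bond shows an N1-C2 distance of 2.19 Å. The forecast of 2.28 Å for N1-C2 is 0.09 Å longer than the calculated value and counts as a hit. The closed ring has an N6-C9 distance of 1.36 Å at the product end of the path and an N1-C2 distance of 1.37 Å. Along the path the bonds change in one stage, and along the path N6-C9 and N1-C2 change together.

How far have the bonds come at the saddle point? For this question, the charges are IAO charges and the bond orders are of Wiberg's kind, in the IAO basis, at B3LYP-D3(BJ)/def2-SVP. The forming bonds show a bond order of 0.28 for N6-C9 at the transition state and a bond order of 0.29 for N1-C2. Within the two partners the computed structure has a bond order of 2.14 for N5-N1 and a bond order of 2.53 for C9-C2. As for the charges, the two molecules carry a net charge of -0.01 e on partner A at the transition state and a net charge of 0.01 e on partner B at the transition state. Atom by atom, N6 carries -0.32 e on N6 at the reactant end of the path and -0.23 e on N6 at the transition state. The carbon at the other end of that bond, C9, carries -0.25 e on C9 at the reactant end of the path and -0.21 e on C9 at the transition state. The pair of forming bonds has a synchronicity of 0.98 at the transition state. N6-C9 stands at 23% of its change in bond order at the transition state, and N1-C2 stands at 22% of its change in bond order. On average the two forming bonds stand at 22% of their change in bond order. The blind forecast that the transition state would be early holds: this is an early transition state.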